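`CC[C:3]#[N+:4][O-:8].CC/[CH:9]=[CH:2]/C`

Start with the drawing. In the first molecule an ethyl group sits on C3, and C3 is triply bonded to N4. N4 has a positive formal charge and carries O8, which has a negative formal charge. In the second molecule C9 and C2 share the double bond: C9 carries an ethyl group, C2 a methyl group, and each has one hydrogen.

The step as drawn: `CC[C:3]#[N+:4][O-:8].CC/[CH:9]=[CH:2]/C>>CC[C:3]1=[N:4][O:8][C@H:2](C)[C@H:9]1CC`.

The step drawn here, read from left to right, is a 1,3-dipolar cycloaddition of a nitrile oxide to an alkene.

Two bonds form, C3-C9 and O8-C2, so a ring closes. C9-C2 drops to a single bond, and C3-N4 is drawn double in the product. The product ring has five members, C3, N4, O8, C2 and C9, and the formal charges are gone. The ethyl group stays on C3, and C2 and C9 keep their methyl and ethyl groups.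

Note for later: the saddle point and the minima on both sides were optimised at B3LYP-D3(BJ)/def2-SVP, and every other level here is a single point on those structures. At the saddle point the reacting atoms form a ring of five atoms. What stays open is how far the barrier of this one step differs from level to level, and how far the reaction energy does.

The setting, unless another is named: electronic energy, B3LYP-D3(BJ)/def2-SVP, the gas phase, with a barrier measured from the separated molecules.

Take the shifts before any barrier.

Same functional, another basis set: with B3LYP-D3(BJ)/def2-SVP as the reference, B3LYP-D3(BJ)/def2-TZVP//B3LYP-D3(BJ)/def2-SVP gives a barrier, counted from the separated molecules, that is 2.7 kcal/mol higher, in electronic energy in the gas phase.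

Another functional, original basis set: with B3LYP-D3(BJ)/def2-SVP as the reference, PBE0-D3(BJ)/def2-SVP//B3LYP-D3(BJ)/def2-SVP moves the barrier, counted from the separated molecules, by no more than 0.4 kcal/mol, in electronic energy in the gas phase: the two values count as about the same.

Functional and basis set both different: with B3LYP-D3(BJ)/def2-SVP as the reference, ωB97X-D/def2-TZVP//B3LYP-D3(BJ)/def2-SVP gives a barrier, counted from the separated molecules, that is 6.4 kcal/mol higher, in electronic energy in the gas phase.

Now the barriers themselves, in that same order.

Level after level on the same structures (the saddle point and the minima on both sides, from B3LYP-D3(BJ)/def2-SVP), the barrier in electronic energy above the separated molecules in the gas phase reads 10.0 kcal/mol at B3LYP-D3(BJ)/def2-SVP, 12.7 kcal/mol at B3LYP-D3(BJ)/def2-TZVP, 10.4 kcal/mol at PBE0-D3(BJ)/def2-SVP and 16.4 kcal/mol at ωB97X-D/def2-TZVP.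

What about the whole step, from the two starting molecules to the ring? The geometry's own level gives a reaction energy of -44.2 kcal/mol at B3LYP-D3(BJ)/def2-SVP in the gas phase, in electronic energy, between the separate, relaxed molecules of the two sides. Keeping the same order of levels, next comes a reaction energy of -39.1 kcal/mol at B3LYP-D3(BJ)/def2-TZVP//B3LYP-D3(BJ)/def2-SVP in the gas phase, in electronic energy, between the separate, relaxed molecules of the two sides. After that stands a reaction energy of -50.4 kcal/mol at PBE0-D3(BJ)/def2-SVP//B3LYP-D3(BJ)/def2-SVP in the gas phase, in electronic energy, between the separate, relaxed molecules of the two sides. The list closes with a reaction energy of -46.0 kcal/mol at ωB97X-D/def2-TZVP//B3LYP-D3(BJ)/def2-SVP in the gas phase, in electronic energy, between the separate, relaxed molecules of the two sides.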